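`C/[N+:6]([CH2-:7])=[CH:2]/[C:1](C)=O.C/[CH:8]=[CH:5]/C`

The dipole `C/[N+:6]([CH2-:7])=[CH:2]/[C:1](C)=O` carries a methyl group on N6, an acetyl group on C2 and nothing but hydrogens on its methylene end C7. Its partner is an alkene with a methyl group on C8. On C5 the alkene has a methyl group in `C/[CH:8]=[CH:5]/C` and a trifluoromethyl group in `C/[CH:8]=[CH:5]/C(F)(F)F`. For the methyl member the step is drawn as `C/[N+:6]([CH2-:7])=[CH:2]/[C:1](C)=O.C/[CH:8]=[CH:5]/C>>C[N:6]1[CH2:7][C@@H:5](C)[C@H:8](C)[C@H:2]1[C:1](C)=O`. Two bonds form, C2-C8 and C7-C5, and C8-C5 and C2-N6 each drop to a single bond. The product `C[C:1](=O)[C@@H:2]1[C@@H:8](C)[C@H:5](C)[CH2:7][N:6]1C` holds a five-membered ring. The one change in the pair therefore sits directly on C5, an atom that gains a bond in the step.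

The forecaster reasoned that the dipole would act as the electron-rich partner and the alkene as the electron-poor one. The rate should then depend mainly on how low the empty orbital of the alkene lies. The dialkyl alkene of the methyl member would be a poor partner for the dipole. A trifluoromethyl group on C5 should withdraw electron density through the sigma framework and pull that empty orbital down. The approach of C7 to C5 would then become more favourable, and charge transfer should ease the transition state. The size of the group and an imperfect match of polarization to the regiochemistry were expected to trim this advantage, but they should not remove it. The forecaster concluded that the trifluoromethyl member would have the lower barrier, and it guessed a size for the gap.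

The level is ωB97M-V/def2-TZVP//B3LYP-D3(BJ)/def2-SVP in the gas phase, the energies are given in electronic energy and a barrier is counted from the separated molecules, unless something else is named. On the direction of the effect, the blind forecast that the trifluoromethyl member would have the lower barrier holds: the barrier in electronic energy above the separated molecules at ωB97M-V/def2-TZVP//B3LYP-D3(BJ)/def2-SVP in the gas phase for the methyl member, 8.1 kcal/mol, is higher than that for the trifluoromethyl member, 5.1 kcal/mol. Set side by side, the barrier in electronic energy above the separated molecules at ωB97M-V/def2-TZVP//B3LYP-D3(BJ)/def2-SVP in the gas phase of the trifluoromethyl member lies 3.0 kcal/mol below that of the methyl member. For the size of this gap, the blind forecast of 4.0 kcal/mol for the gap by which the trifluoromethyl member would lie below the other, both barriers taken in electronic energy above the separated molecules at ωB97M-V/def2-TZVP//B3LYP-D3(BJ)/def2-SVP in the gas phase, came out 1.0 kcal/mol too large, which counts as a hit.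

The two transition states come next. The calculation has the acetyl carbonyl group s-cis to the C2-N6 bond in both, and has the transition state of the trifluoromethyl member as endo. Endo and exo go by the alkene's methyl group here, and not by the group that is varied. The bond orders are of Wiberg's kind, in the IAO basis and the charges are IAO charges, at B3LYP-D3(BJ)/def2-SVP. The new bond at the atom that carries the change is the one to ask about now. The share of its change in bond order that C7-C5 has made at the transition state of the methyl member, 38%, is larger than that at the transition state of the trifluoromethyl member, 31%. The changed atom itself comes next, and the charge on C5 at the transition state of the methyl member, -0.15 e, is more positive than that at the transition state of the trifluoromethyl member, -0.24 e. For the other new bond and the remaining reacting carbons, the two members are about the same in the share of its change in bond order that C2-C8 has made, the charge on C2, the charge on C7 and the charge on C8, all at the transition state. As for the position along the path, the transition state is early in both members. The step ends in the ring of each product, and the reaction energy in electronic energy between the separate, relaxed molecules of the two sides at ωB97M-V/def2-TZVP//B3LYP-D3(BJ)/def2-SVP in the gas phase for the methyl member, -56.7 kcal/mol, is higher than that for the trifluoromethyl member, -59.6 kcal/mol. The method used for the geometries yields its own pair of barriers, and the barrier in electronic energy above the separated molecules at B3LYP-D3(BJ)/def2-SVP in the gas phase for the methyl member, 3.9 kcal/mol, is higher than that for the trifluoromethyl member, 0.6 kcal/mol.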